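Two bonds have to be made in `C[N:8]=[N+:1]=[N-:4].C[C:9]#[C:2]c1ccoc1>>C[n:8]1[n:1][n:4][c:9](C)[c:2]1-c1ccoc1`: N8-C2 and N4-C9. Nothing has to be broken outright: N8, N1 and N4 stay linked in one chain, and C2 stays joined to C9. In the azide, N8 carries a methyl group and a double bond to N1, and N1 has a second double bond to N4. The drawing puts a formal plus charge on N1 and a formal minus charge on N4, while the product carries no formal charges. In the alkyne, C2 and C9 share a triple bond; C2 bears the furan ring and C9 bears a methyl group. The labels tell which way round the partners meet: N8, with its methyl group, goes to C2, with the furan ring, and N4, which carries no group, goes to C9. The furan ring is drawn alike on both sides. The product holds a new ring of five atoms. In that ring of the product, N1 stands between N8 and N4, and C9 stands next to C2.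

The step drawn here, read from left to right, is a 1,3-dipolar cycloaddition of an azide to an alkyne.

Anyone planning to make this compound wants to know where the transition state lies on the path, how high it stands, and what the reaction energy of the step is. For everything that comes next, the level is B3LYP-D3(BJ)/def2-SVP in the gas phase, the energies are given in electronic energy and a barrier is counted from the complex of the two partners, unless something else is named. Charges are IAO charges and bond orders are Wiberg bond orders in the IAO basis.

On the path, the atoms to look at are N8 and C2, and N4 and C9, the pairs that end up bonded. The point at 25% of the stretch of the path in which the bonds change has an electronic energy at B3LYP-D3(BJ)/def2-SVP in the gas phase of 22.2 kcal/mol above the complex of the two partners, with 2.27 Å for N8-C2 (bond order 0.21), 2.19 Å for N4-C9 (0.26).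

Where does the transition state lie? 29% of the stretch of the path in which the bonds change lies before the transition state. Judged by how far the bond changes have come at the transition state, 22% on average (under 40% early, over 60% late), the transition state is early; the per cent of the stretch says where it lies on the way, which is another measure. Along the path the bonds change in one stage.

How high does the transition state stand? The calculation gives a barrier that comes to 22.3 kcal/mol above the complex of the two partners, in electronic energy at B3LYP-D3(BJ)/def2-SVP in the gas phase. Beside it stands a barrier that comes to 25.7 kcal/mol above the complex of the two partners, in electronic energy at ωB97M-V/def2-TZVP//B3LYP-D3(BJ)/def2-SVP in the gas phase.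

Back on the path, the atoms to look at are again N8 and C2, and N4 and C9. The point at 96% of the stretch of the path in which the bonds change has an electronic energy at B3LYP-D3(BJ)/def2-SVP in the gas phase of 45.2 kcal/mol below the complex of the two partners, with 1.48 Å for N8-C2 (bond order 1.12), 1.39 Å for N4-C9 (1.27). At 96% of that stretch the path is not yet at its end: the energy there lies 20.3 kcal/mol above the minimum at the product end of the path. Over the whole step the calculation gives a -65.5 kcal/mol reaction energy between the minima at the two ends of the path, in electronic energy at B3LYP-D3(BJ)/def2-SVP in the gas phase.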